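`CO/[CH:2]=[CH:3]/[CH:4]=[CH2:7].NC(=O)[CH:5]=[CH2:6]`

The ring of six atoms in which the bonds change, C2, C3, C4, C7, C5 and C6, is drawn in this reaction: `CO/[CH:2]=[CH:3]/[CH:4]=[CH2:7].NC(=O)[CH:5]=[CH2:6]>>CO[C@@H:2]1[CH:3]=[CH:4][CH2:7][C@@H:5](C(N)=O)[CH2:6]1`. As drawn, from left to right, this step is a Diels-Alder reaction. Two molecules stand on the reactant side. The diene `[CH2:7]=[CH:4]/[CH:3]=[CH:2]/OC` is a chain of four carbons, C2, C3, C4 and C7, with double bonds at C2-C3 and C4-C7. Its methoxy group stands on C2, and C7 is a methylene end. The dienophile `[CH2:6]=[CH:5]C(N)=O`, acrylamide, has its double bond at C5-C6; the carbamoyl group stands on C5, and C6 is a methylene end. One molecule stands on the product side: `CO[C@@H:2]1[CH:3]=[CH:4][CH2:7][C@@H:5](C(N)=O)[CH2:6]1`, a cyclohexene. Two bonds are new there. C7-C5 forms between the methylene end of the diene and the carbon that bears the carbamoyl group, and C2-C6 forms between the carbon that bears the methoxy group and the methylene end of the dienophile. C2-C3 drops to a single bond, C4-C7 drops to a single bond, and C5-C6 drops to a single bond, while C3-C4 rises to a double bond. C2 and C5 are stereocentres in the product, each with its configuration drawn, and C6 is the ring carbon between them. The geometries, the harmonic frequencies and the energies all come from one level, B3LYP-D3(BJ)/def2-SVP in the gas phase; the two reaction energies told here are taken between the separate, relaxed molecules of the two sides, as the product side's energy less the reactant side's; throughout this class two molecules become one; each species counts as an ideal gas at 1 atm, 298.15 K. In electronic energy the reaction energy is -40.7 kcal/mol, in free energy -22.6 kcal/mol: this step's correction comes to +18.1 kcal/mol. By itself the entropy term is +14.4 kcal/mol: of two molecules' translation and rotation only one molecule's is left in the product; zero-point energy and thermal enthalpy make up the other +3.7 kcal/mol of the correction. For the 22,021 computed steps of whatever class in which two molecules become one, the largest with 28 non-hydrogen atoms, the median of the corrections is +18.1 kcal/mol and four in five fall between +16.1 kcal/mol and +19.7 kcal/mol; for a similar step of a class not counted here: add 18.1 kcal/mol to its electronic reaction energy; margin 2.0 kcal/mol. That count is mostly of cycloadditions, though, and a whole class of any kind can lie outside its margin, often at about 15 kcal/mol. Among 4,078 counted steps of this class the median correction is +18.9 kcal/mol; +17.3 kcal/mol to +19.7 kcal/mol holds four in five; the step told here stands inside that range. To estimate the reaction energy in free energy of a further step of this class, add 18.9 kcal/mol to its electronic reaction energy and allow 1.6 kcal/mol (how far that range reaches from its median); the margins told here describe the correction's spread, not the reaction energy's accuracy. On this step the rule by the count of molecules gives -22.6 kcal/mol, which is the computed value to the tenth. The class's rule, worked likewise: -40.7 kcal/mol plus 18.9 kcal/mol gives -21.8 kcal/mol, 0.8 kcal/mol from the computed -22.6 kcal/mol, inside the class's margin of 1.6 kcal/mol; of the two the rule by the count of molecules lands nearer.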